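In `c1ccc(O[C:4]([CH:7]=[C:5]=[O:8])=[O:9])cc1` a phenoxy group sits on C4, which also bears the carbonyl oxygen O9 and is joined to C7; C7 carries one hydrogen and is doubly bonded to the ketene carbon C5, whose other double bond runs to O8. In `C[C:2]#[C:6]C` a methyl group sits on each of the two alkyne carbons, C2 and C6, and neither carbon bears anything else. The step as drawn is `c1ccc(O[C:4]([CH:7]=[C:5]=[O:8])=[O:9])cc1.C[C:2]#[C:6]C>>C[c:2]1[o:9][c:4](Oc2ccccc2)[cH:7][c:5](=[O:8])[c:6]1C`. As drawn, from left to right, this step is a [4+2] cycloaddition of an alpha-oxoketene with an alkyne to a 4H-pyran-4-one.

The reacting stretch of the alpha-oxoketene is the chain O9, C4, C7, C5, with O9 at one end and C5 at the other. O9 is the carbonyl oxygen of the ester group, and the phenoxy oxygen on C4 lies outside this chain, as does O8. The alkyne offers its two carbons to the two ends of the chain. Two bonds form between the molecules: O9-C2 joins the carbonyl oxygen to one alkyne carbon, and C5-C6 joins the ketene carbon to the other. Within the chain, O9-C4 drops to a single bond, C4-C7 rises to a double bond, and C7-C5 drops to a single bond. C2-C6, a triple bond in the alkyne, drops to a double bond. O8-C5 is drawn as a double bond on both sides of the arrow. No hydrogen changes place, and no atom is lost. New in the product is a six-membered ring in which O9 is a ring oxygen, C5 is a ring carbonyl carbon, C4 keeps the phenoxy group, and C2 and C6 each keep a methyl group.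

Electronic energies in the gas phase, barriers from the separated molecules; both levels on geometries from B3LYP-D3(BJ)/def2-SVP. This step's barrier is 21.5 kcal/mol at B3LYP/def2-SVP and 14.8 kcal/mol at B3LYP-D3(BJ)/def2-SVP: it moves by -6.7 kcal/mol. That move has a median of -6.0 kcal/mol in its class (127 steps computed alike) and runs from -6.9 kcal/mol to -5.2 kcal/mol in eight of ten: this step lies inside that span. What to allow for on a next step of this class computed alike: 0.9 kcal/mol around the barrier at B3LYP/def2-SVP with the class's median added, as in eight of ten or more of these steps. For this step too the sum came within the allowance: 15.5 kcal/mol, 0.7 kcal/mol from its barrier at B3LYP-D3(BJ)/def2-SVP; without the median added the miss is 6.7 kcal/mol; this step is one of the 127 steps counted. With the geometries unchanged, a better level, ωB97M-V/def2-TZVP, gives this step a barrier of 22.5 kcal/mol.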